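On seeing the two structures, the forecaster thought of a cycloaddition in which a ring diene meets a carbonyl group. Let us put the same picture on the board. One molecule is a five-membered ring with two double bonds and a cyclopropane spiro-joined at the saturated ring carbon. The other is an aldehyde that carries a methoxymethyl group on the carbonyl carbon. To fix the names, partner A is `[CH:5]1=[CH:9]C2([CH:8]=[CH:4]1)CC2`, which bears C4, C5, C8 and C9, and partner B is `COC[CH:2]=[O:1]`, which bears O1 and C2.

The drawn structures tell us what has to happen. C9-C2 forms and C8-O1 forms, so a new six-membered ring closes across the two ends of the diene. C5-C4 rises to a double bond. C9-C5 drops to a single bond, C4-C8 drops to a single bond, and C2-O1 drops to a single bond. The spiro carbon with its cyclopropane becomes the bridge of the bicyclic product `COC[C@@H]1O[C@H]2C=C[C@@H]1C21CC1`.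

Now the reasoning toward the guesses. The forecaster reasoned that a cyclopentadiene should be a good diene, since its ends are held in the arrangement that ring closure needs. It thought that the cyclopropane should not get in the way of the approach. The forecaster judged the aldehyde to be a poor partner, and it argued that the carbonyl double bond is strong and polarized and that the methoxymethyl group would offer no conjugative help. The barrier was therefore expected to lie above that of an activated alkene, while the preorganized diene should keep it from being extreme. On the geometry, the forecaster held that the polarized carbonyl would make the two new bonds unequal. It expected the diene end C9 to bond preferentially to the carbonyl carbon C2, and it expected the contact from C8 to O1 to remain the longer one. The forecaster reasoned that one developed bond and one partly developed bond, with moderate distortion of the diene ring, should put the saddle point in the middle region of the path.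

We turn to the calculation, geometry before energy. According to it, the path has a single stage, and the saddle point has a single imaginary frequency of 499i cm-1. The distances the calculation gives there are 1.93 Å for C9-C2 and 2.11 Å for C8-O1 at the transition state. For reference, the finished ring shows C9-C2 measuring 1.57 Å at the product end of the path and C8-O1 measuring 1.46 Å.

How far has each bond come? A word on definitions: by bond order is meant the Wiberg bond order in the IAO basis, by charge the IAO charge, at B3LYP-D3(BJ)/def2-SVP. The calculation finds that C9-C2 stands at 56% of its change in bond order at the transition state, and that C8-O1 stands at 35% of its change in bond order. For the pair as a whole, on average the two forming bonds stand at 46% of their change in bond order. The motion along the imaginary mode is shared unequally too: C9-C2 makes up 71% of the stretching of the two forming bonds in the imaginary mode.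

Which way does charge move? On the orbital side, the calculation finds that the gap from the HOMO of partner A to the LUMO of partner B at B3LYP-D3(BJ)/def2-SVP, 4.8 eV, is smaller than the gap from the HOMO of partner B to the LUMO of partner A at B3LYP-D3(BJ)/def2-SVP, 6.3 eV. At the saddle point, partner A has given up 0.27 e of charge at the transition state. On the oxygen the calculation gives a charge of -0.39 e on O1 at the reactant end of the path, and then a charge of -0.49 e on O1 at the transition state.

Now the energies, with the convention stated once: unless something else is named, an energy here is an electronic energy at PBE0-D3(BJ)/def2-TZVP on geometries from B3LYP-D3(BJ)/def2-SVP in the gas phase, and a barrier is counted from the separated molecules. The calculation gives a 19.0 kcal/mol barrier in electronic energy above the separated molecules at PBE0-D3(BJ)/def2-TZVP//B3LYP-D3(BJ)/def2-SVP in the gas phase. Across the functionals we have, the same saddle point gives a barrier in electronic energy above the separated molecules in the gas phase of 18.9 kcal/mol at B3LYP-D3(BJ)/def2-SVP, 24.3 kcal/mol at M06-2X/def2-TZVP, 19.8 kcal/mol at ωB97M-V/def2-SVP, 22.6 kcal/mol at ωB97M-V/def2-TZVP and 19.0 kcal/mol at PBE0-D3(BJ)/def2-TZVP. For the whole step the calculation gives a reaction energy of -10.8 kcal/mol in electronic energy between the separate, relaxed molecules of the two sides at PBE0-D3(BJ)/def2-TZVP//B3LYP-D3(BJ)/def2-SVP in the gas phase. As for the medium, going from the gas phase to a conductor-like polarizable continuum model of acetonitrile at B3LYP-D3(BJ)/def2-SVP, in electronic energy, moves the barrier by 0.9 kcal/mol, which counts as about the same.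

That leaves the guesses, one at a time. On the height of the climb, the blind forecast of 25.0 kcal/mol for the barrier in electronic energy above the separated molecules at PBE0-D3(BJ)/def2-TZVP//B3LYP-D3(BJ)/def2-SVP in the gas phase came out 6.0 kcal/mol too high. On the carbon-carbon distance, the blind forecast of 2.05 Å for C9-C2 at the transition state came out 0.12 Å too long, which counts as a hit. On the carbon-oxygen distance, the forecast of 2.30 Å for C8-O1 came out 0.19 Å too long. On the place of the saddle point along the path, the blind forecast that the transition state would be central holds: the saddle point is central.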